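I start with what is drawn. The first member is `C[CH2:7][CH2:4][O:6][CH:8]=[O:1]`, the second `C[CH2:7][CH2:4][O:6][C:8](N)=[O:1]`. The whole step of the first reads `C[CH2:7][CH2:4][O:6][CH:8]=[O:1]>>C[CH:7]=[CH2:4].[OH:1][CH:8]=[O:6]`. Everything is shared except the group on C8. In the hydrogen member C8 carries a hydrogen. In the amino member it carries an amino group.

Where does C8 sit? It is a ring atom of the transition state, a ring of six atoms. It is joined to O1 and to O6. O1 takes up H7, and O1-H7 forms. O6 lets go of C4, and C4-O6 breaks. C7-H7 breaks as well. C8 itself neither gains nor gives up a neighbour. The changed group is one atom away from both oxygens that do.

What would one expect from that? The forecaster pictured H7 moving to O1 much like a proton. It reasoned that C4 would take on positive charge while negative charge would spread over O1, C8 and O6. The forecaster argued that the nitrogen lone pair should push electron density toward O1 and should make it a stronger base. It reasoned that the same lone pair should steady any positive character at C8 as O6 releases C4. The forecaster held that a hydrogen on C8 would give none of this help. It expected both effects to point one way, so the carbamate should have the easier climb by a clear margin.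

Now I need energies, and I fix the convention: unless something else is named, an energy here is an electronic energy at ωB97M-V/def2-TZVP on geometries from B3LYP-D3(BJ)/def2-SVP in the gas phase, and a barrier is counted from the minimum at the reactant end of the path. On the direction, the blind forecast that the amino member would have the lower barrier holds: the barrier in electronic energy above the minimum at the reactant end of the path at ωB97M-V/def2-TZVP//B3LYP-D3(BJ)/def2-SVP in the gas phase for the amino member, 51.1 kcal/mol, is lower than that for the hydrogen member, 53.7 kcal/mol. The calculation then gives the step from one member to the other: the barrier in electronic energy above the minimum at the reactant end of the path at ωB97M-V/def2-TZVP//B3LYP-D3(BJ)/def2-SVP in the gas phase of the amino member lies 2.6 kcal/mol below that of the hydrogen member. On the size, the blind forecast of 4.0 kcal/mol for the gap by which the amino member would lie below the other, both barriers taken in electronic energy above the minimum at the reactant end of the path at ωB97M-V/def2-TZVP//B3LYP-D3(BJ)/def2-SVP in the gas phase, came out 1.4 kcal/mol too large, which counts as a hit.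

Next I look at the transition states. I fix one more convention: bond orders are Wiberg bond orders in the IAO basis, at B3LYP-D3(BJ)/def2-SVP. The group stands next to O1 and O6. I ask about O1-H7, then C4-O6, then C7-H7. The calculation finds that the two members are about the same in the mean share of their change in bond order that the three forming and breaking bonds have made, the share of its change in bond order that O1-H7 has made, the share of its change in bond order that C7-H7 has made, the share of its change in bond order that C4-O6 has made and the synchronicity, all at the transition state. As for the place on the path, the transition state is central in both members. For one member there is a finer statement: at the transition state of the amino member, C4-O6 and C7-H7 are about equally far along.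

Where does the step end? The products are `C=CC` with `O=CO` in one case and with `NC(=O)O` in the other. The calculation finds that the reaction energy in electronic energy between the minima at the two ends of the path at ωB97M-V/def2-TZVP//B3LYP-D3(BJ)/def2-SVP in the gas phase for the hydrogen member, 11.6 kcal/mol, and that for the amino member, 10.9 kcal/mol, are about the same.

I finish with the geometry's own method. There the calculation gives a 49.7 kcal/mol barrier in electronic energy above the minimum at the reactant end of the path at B3LYP-D3(BJ)/def2-SVP in the gas phase for the hydrogen member. Beside it stands a 47.6 kcal/mol barrier in electronic energy above the minimum at the reactant end of the path at B3LYP-D3(BJ)/def2-SVP in the gas phase for the amino member.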